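The ring in which the bonds change is the five-membered ring of `C=[C:1]1C[CH:2]=[N:6][C:4]1=O`, a cyclic acyl imine, and the whole step is drawn as `C=[C:1]1C[CH:2]=[N:6][C:4]1=O>>C=[C:1]1C[CH:2]1[N:6]=[C:4]=O`. This step is classed by the bonds that change in it: a carbon-carbon bond forms, a carbon-carbon bond breaks, a carbon-nitrogen single bond becomes a double bond and a carbon-nitrogen double bond becomes a single bond; the other members are steps that start from one molecule, taken from two public data sets and computed anew, that share this pattern. Of a structure only the changing bonds, and which of them have an atom in common, decide on membership; 10 non-hydrogen atoms is the largest member's size.

Start the walk round that ring at C1. C1 is an alkene carbon: it carries an exocyclic methylene group by a double bond, and in the ring it is joined on one side to the ring's methylene carbon and on the other to the carbonyl carbon C4. C4 bears the carbonyl oxygen and has a single bond to N6. N6 carries no hydrogen and has a double bond to C2, the imine carbon, which bears one hydrogen and is joined to the ring's methylene carbon. As drawn, C1 and C2 have no bond between them, and that methylene carbon stands between them. Both structures are neutral and hold the same atoms: one molecule becomes one molecule.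

In this step C1-C2 forms and C4-C1 breaks. C4-N6 rises to a double bond, and C2-N6 drops to a single bond. At the saddle point C1, C2, N6 and C4 form a ring of four atoms. The product `C=[C:1]1C[CH:2]1[N:6]=[C:4]=O` has a new three-membered carbon ring, made up of C1, C2 and the methylene carbon, and C2 now bears an isocyanate group through N6, with C4 double-bonded to both N6 and oxygen.

In this class one molecule passes through the saddle point; level, geometries and harmonic frequencies: B3LYP-D3(BJ)/def2-SVP; an ideal gas, 298.15 K, 1 atm; barriers count from the minimum at the reactant end of the path. To the electronic barrier are added the changes in zero-point energy and thermal enthalpy and the entropy term, which is minus the temperature times the change in entropy. This step has an electronic barrier of 79.8 kcal/mol; in free energy it stands at 77.0 kcal/mol: a correction of -2.8 kcal/mol. One molecule keeps its translation and nearly all its rotation: the entropy term alone comes to -0.3 kcal/mol. 139 steps of the class are counted: their median correction is -2.2 kcal/mol, and four of five run from -4.0 kcal/mol to -0.6 kcal/mol; this step's correction lies inside that range. Taking 2.2 kcal/mol off the electronic barrier of each of these steps gave the one in free energy to within 1.8 kcal/mol in at least four cases in five: the margin to keep. For this step the median correction gives 77.6 kcal/mol, the computed barrier 77.0 kcal/mol: a gap of 0.6 kcal/mol, inside the margin.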